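`CC[CH:9]=[C:2]=O.CCO[CH:6]=[CH2:8]`

You have an ethyl group on C9 and an ethoxy group on C6, and both of those carbons are reacting atoms: `CC[CH:9]=[C:2]=O.CCO[CH:6]=[CH2:8]>>CCO[C@@H:6]1[C@H:9](CC)[C:2](=O)[CH2:8]1`. The step drawn here, read from left to right, is a [2+2] cycloaddition of a ketene with an alkene to a cyclobutanone.

What is each molecule? The one on the left, `CC[CH:9]=[C:2]=O`, is the ketene. Its C2 carries the oxygen through a double bond and is joined through a second double bond to C9, and C9 bears the ethyl group and one hydrogen. So C2 has two double bonds and carries no hydrogen at all. The one on the right, `[CH2:8]=[CH:6]OCC`, is the alkene, with its double bond between C6 and C8. C6 bears the ethoxy group, attached through its oxygen, and one hydrogen. C8 is a methylene end with two hydrogens and no other group.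

Which atoms join? C9 of the ketene meets C6 of the alkene, and the new bond C9-C6 forms. C2 of the ketene meets C8 of the alkene, and the new bond C2-C8 forms. That makes two new bonds between the molecules. And what becomes of the double bonds? C9-C2 drops to a single bond, and C8-C6 drops to a single bond. The double bond from C2 to its oxygen stays as drawn.

What do you have at the end? You have `CCO[C@H:6]1[CH2:8][C:2](=O)[C@H:9]1CC`, with a new four-membered ring of carbons, running C6, C9, C2, C8. C2 is now a ring ketone carbon, C8 a ring methylene, and C6 and C9 are neighbouring stereocentres that keep the ethoxy and ethyl groups.

The geometries come from B3LYP-D3(BJ)/def2-SVP; the barriers, electronic energies in the gas phase, count from the separated molecules. -0.5 kcal/mol: by so much this step's barrier moves from M06-2X/def2-TZVP, 18.1 kcal/mol, to ωB97M-V/def2-TZVP, 17.6 kcal/mol. For that change the class's median is +0.1 kcal/mol over 86 steps computed alike; eight of ten lie between -0.5 kcal/mol and +0.5 kcal/mol; this step lies at the lower edge of that span. The class's median move, +0.1 kcal/mol, is small: what counts on a next step of this class computed alike is the allowance: the barrier at M06-2X/def2-TZVP with the median added came within 0.6 kcal/mol of the barrier at ωB97M-V/def2-TZVP in eight of ten or more of these steps. For this step the sum is 18.2 kcal/mol and the barrier at ωB97M-V/def2-TZVP 17.6 kcal/mol: 0.6 kcal/mol apart, within the allowance.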